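To the forecaster the five-membered ring of `CC(C)Oc1ccc(-[c:8]2[n:5][n:9][n:7](C)[n:4]2)cc1>>CC(C)Oc1ccc([C:8]#[N+:4][N-:7]C)cc1.[N:5]#[N:9]` looked fairly robust. As drawn, from left to right, this step is a loss of dinitrogen from a 2,5-disubstituted tetrazole to a nitrile imine. The ring holds four nitrogen atoms and one carbon atom. Its atoms run C8, N5, N9, N7, N4 and back to C8. C8 bears the benzene ring with the isopropoxy group in the para position, and N7 bears the methyl group. Two ring bonds break, C8-N5 and N7-N9. N5 and N9 stay joined and leave as dinitrogen, `N#N`. N4 keeps both of its neighbours, C8 and N7, and these three atoms make up the core of `C[N-:7][N+:4]#[C:8]c1ccc(OC(C)C)cc1`, drawn with a triple bond between C8 and N4 and with the negative charge on N7. None of the bonds of the benzene ring or of the isopropoxy group is among those that break.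

The forecaster pictured the ring splitting in one concerted event. It expected the strength of the dinitrogen unit to supply the driving force. The forecaster reasoned that two ring bonds breaking at once would have to be paid for before the triple bond of dinitrogen was complete. The forecaster expected the isopropoxy group to ease the step somewhat through conjugation with C8. The forecaster reasoned that this conjugation would run only through a single bond, so that the effect should stay small. The forecaster judged the methyl group on N7 to be nearly neutral in its electronic effect. The forecaster mistook the ring bond to carbon for the weaker partner, though an N-N bond is normally weaker than a C-N bond, and so reasoned that C8-N5 should be the more stretched bond at the transition state. The forecaster thought that the forming C8-N4 triple bond could accept the electron density from that cleavage. N7-N9 should then stay the shorter of the two breaking bonds. The forecaster assumed that the loss of dinitrogen would cost energy on the electronic surface. The forecaster concluded that a transition state with both bonds already stretched should be late.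

The energies come next, and barriers are counted from the minimum at the reactant end of the path; unless something else is named they are given in electronic energy, in the gas phase, at ωB97M-V/def2-TZVP//B3LYP-D3(BJ)/def2-SVP. The step as a whole comes to a 26.3 kcal/mol reaction energy in electronic energy between the minima at the two ends of the path at ωB97M-V/def2-TZVP//B3LYP-D3(BJ)/def2-SVP in the gas phase. How high does the path climb? The calculated height is a 51.2 kcal/mol barrier in electronic energy above the minimum at the reactant end of the path at ωB97M-V/def2-TZVP//B3LYP-D3(BJ)/def2-SVP in the gas phase. The blind forecast of 42.0 kcal/mol for the barrier in electronic energy above the minimum at the reactant end of the path at ωB97M-V/def2-TZVP//B3LYP-D3(BJ)/def2-SVP in the gas phase lies 9.2 kcal/mol under the calculated value.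

What lengths do the two ring bonds reach at the saddle point? The optimised structures have C8-N5 at 1.36 Å at the reactant end of the path and C8-N5 at 1.83 Å at the transition state. The forecast of 2.05 Å for C8-N5 is 0.22 Å longer than the calculated value. The other breaking bond shows N7-N9 at 1.33 Å at the reactant end of the path and N7-N9 at 2.12 Å at the transition state. The forecast of 1.85 Å for N7-N9 is 0.27 Å shorter than the calculated value. The guess that C8-N5 would be the more stretched bond and N7-N9 the shorter one does not hold.

The electronic structure along the path is the remaining question. Charges are IAO charges and bond orders are Wiberg bond orders in the IAO basis, at B3LYP-D3(BJ)/def2-SVP. The nitrogen that keeps its methyl group has 0.15 e on N7 at the reactant end of the path and -0.17 e on N7 at the transition state. On the dinitrogen side, the calculation has -0.22 e on N5 at the reactant end of the path and -0.08 e on N5 at the transition state. The ring bonds that break appear with a C8-N5 bond order of 0.50 and an N7-N9 bond order of 0.36. Beside them stand a C8-N4 bond order of 1.87 and an N9-N5 bond order of 2.50. How far along the path does the saddle point stand? C8-N5 has made 63% of its change in bond order, and N7-N9 has made 73% of its change in bond order. On average the two breaking bonds stand at 68% of their change in bond order. The blind forecast that the transition state would be late holds: the saddle point is late.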